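The step drawn as `C[C:5](=[CH2:6])[CH-:9][N+:3]#[C:8]c1ccncc1>>C[C:5]1=[CH:9][N:3]=[C:8](c2ccncc2)[CH2:6]1` carries a pyridine ring on C8, bound through the carbon opposite its own nitrogen, and a methyl group on C5. C9 bears one hydrogen and the formal negative charge, N3 bears the formal positive charge, and C6 is the methylene end of the carbon-carbon double bond. As drawn, from left to right, this step is a 1,5-electrocyclisation of a C-vinyl nitrile ylide. The new bond is C8-C6, and it closes a ring of five atoms: C5, C9, N3, C8 and C6. C5-C6 drops to a single bond, C9-C5 rises to a double bond, and C8-N3, drawn triple on the left, is drawn double on the right.

The saddle point and the minima on both sides were optimised at B3LYP-D3(BJ)/def2-SVP; the other levels discussed here are single points on those structures. How high is the barrier to this ring closure, and how far does the number differ from level to level? What reaction energy goes with each barrier? The setting, unless another is named: electronic energy, B3LYP-D3(BJ)/def2-SVP, the gas phase, with a barrier measured from the reactant at its lowest located minimum. Closing C8-C6 on these structures takes a barrier of 12.9 kcal/mol in electronic energy above the reactant at its lowest located minimum at B3LYP-D3(BJ)/def2-SVP in the gas phase. For the whole step, the calculation has a reaction energy that comes to -43.3 kcal/mol in electronic energy between the reactant and the product, each at its lowest located minimum at B3LYP-D3(BJ)/def2-SVP in the gas phase.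

Now the first of the single points. The ring closure here needs a barrier of 12.7 kcal/mol in electronic energy above the reactant at its lowest located minimum at M06-2X/6-31G(d)//B3LYP-D3(BJ)/def2-SVP in the gas phase. The whole step comes with a reaction energy that comes to -51.3 kcal/mol in electronic energy between the reactant and the product, each at its lowest located minimum at M06-2X/6-31G(d)//B3LYP-D3(BJ)/def2-SVP in the gas phase. In electronic energy in the gas phase, the change from B3LYP-D3(BJ)/def2-SVP to M06-2X/6-31G(d)//B3LYP-D3(BJ)/def2-SVP moves the barrier, counted from the reactant at its lowest located minimum, by 0.2 kcal/mol: the two values count as about the same.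

Now the second of the single points, on the same structures. This single point places the saddle point at a barrier of 11.5 kcal/mol in electronic energy above the reactant at its lowest located minimum at ωB97X-D/6-311+G(d,p)//B3LYP-D3(BJ)/def2-SVP in the gas phase. The whole step here carries a reaction energy that comes to -50.7 kcal/mol in electronic energy between the reactant and the product, each at its lowest located minimum at ωB97X-D/6-311+G(d,p)//B3LYP-D3(BJ)/def2-SVP in the gas phase. In electronic energy in the gas phase, the change from B3LYP-D3(BJ)/def2-SVP to ωB97X-D/6-311+G(d,p)//B3LYP-D3(BJ)/def2-SVP lowers the barrier, counted from the reactant at its lowest located minimum, by 1.4 kcal/mol.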